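Notes to self on the ring opening of `C[C:3]1=[C:8](N)[O:9][NH:4][CH2:7]1`. Start with what sits where. The ring has five atoms: C3, C8, O9, N4 and C7. C3 carries a methyl group and is drawn with a double bond to C8. C8 carries an amino group and is joined to the ring oxygen O9. N4 bears one hydrogen and lies between O9 and the methylene carbon C7, which closes the ring back to C3. The labelled reaction is `C[C:3]1=[C:8](N)[O:9][NH:4][CH2:7]1>>[O-:9][NH+:4]=[CH2:7].C[C:3]#[C:8]N`. Two ring bonds go: C7-C3 breaks and C8-O9 breaks. That leaves two fragments, `[CH2:7]=[NH+:4][O-:9]` built from C7, N4 and O9, and `C[C:3]#[C:8]N` built from C3 and C8, still holding the methyl and amino groups. In the drawings C8-C3 goes from double to triple, and C7-N4 rises to a double bond.

Now the expectations from the structures alone. The forecaster reasoned that two sigma bonds are traded for two pi bonds, and it reasoned that the fragments should therefore lie well above the ring in energy. From that it expected a costly climb. On the sequence, the forecaster argued that the amino group on C8 should support positive character developing there while O9 takes up negative charge, so that C8-O9 would lengthen first and C7-C3 would hold on and break later. The methyl group on C3 was thought to leave this order unchanged. Since the products were expected to lie above the ring, the forecaster concluded that the transition state should look like the fragments, with both breaking bonds already stretched. It thought that no intermediate would intervene, so the energy should go up and come down once.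

Conventions before any number: what follows is electronic energy at B3LYP-D3(BJ)/def2-SVP in the gas phase wherever nothing else is named, with each barrier counted from the minimum at the reactant end of the path. Also, by bond order is meant the Wiberg bond order in the IAO basis, by charge the IAO charge.

Walk the path from the ring end. The thing to watch is the pair of breaking bonds, side by side, and what the energy is at that spot. In the middle of the stretch, the calculation gives this situation: 51% into the stretch of the path in which the bonds change, the electronic energy at B3LYP-D3(BJ)/def2-SVP in the gas phase stands at 60.9 kcal/mol above the minimum at the reactant end of the path; C7-C3 is 2.02 Å long (bond order 0.54), C8-O9 is 2.06 Å long (0.41).

How high does it go? The top of the path comes out as a 64.0 kcal/mol barrier in electronic energy above the minimum at the reactant end of the path at B3LYP-D3(BJ)/def2-SVP in the gas phase. On the same geometries the calculation also gives a 70.7 kcal/mol barrier in electronic energy above the minimum at the reactant end of the path at ωB97M-V/def2-TZVP//B3LYP-D3(BJ)/def2-SVP in the gas phase. On the height: the blind forecast of 45.0 kcal/mol for the barrier in electronic energy above the minimum at the reactant end of the path at B3LYP-D3(BJ)/def2-SVP in the gas phase came out 19.0 kcal/mol too low.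

Where is the top along the bond changes? According to the calculation, the transition state comes at 64% of the stretch of the path in which the bonds change. On its position: the blind forecast that the transition state would be late holds: judged by how far the bond changes have come, the transition state is late.

Do the two ring bonds go one after the other? For the carbon-oxygen bond the calculation gives that C8-O9 reaches half of its change at 42% of the stretch of the path in which the bonds change. For the carbon-carbon bond, C7-C3 reaches half of its change at 53% of that stretch. On the sequence: the blind forecast that C8-O9 would change before C7-C3 along the path has the numbers leaning in its favour: they put C8-O9 ahead, though not by enough on every measure for a firm call.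

Next look at the product end, where the two fragments are drawing apart, and check the same two distances and the energy there. The calculation gives that 96% into the stretch of the path in which the bonds change, the electronic energy at B3LYP-D3(BJ)/def2-SVP in the gas phase stands at 56.0 kcal/mol above the minimum at the reactant end of the path; C7-C3 is 2.61 Å long (bond order 0.06), C8-O9 is 2.49 Å long (0.06).

Last question: how many stages does the path have? On the shape of the path: the blind forecast that the path would run in one stage holds: the path has a single stage.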